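How high is the barrier to the one new carbon-carbon bond that this step makes? The step, as drawn, is `c1(c(CC=C(C)C)ccc2c1C(c1c3[C@@H](O2)[C@@H](C(C)(C)O)COc3c([c:8]c1OC[CH:4]=[CH2:6])C)=O)O>>c12[C@@H]3[C@H](COc1c(C)[c:8]1[C@H:4]([CH2:6])COc1c2C(c1c(O)c(CC=C(C)C)ccc1O3)=O)C(O)(C)C`. In the reactant, C8 is a ring carbon that carries the unpaired electron and no hydrogen. One of its ring neighbours bears a methyl group; the other bears an oxygen, and that oxygen holds a methylene group joined to C4, the inner carbon of a terminal alkene whose outer carbon is C6. The step is an attack of an aryl radical on an allyl group that makes a five-membered ring. C4-C8 forms, no bond breaks, and C6-C4 falls to a single bond. In the product, C6 is a methylene group with the unpaired electron, outside the new ring, and C4 bears a hydrogen, C6 and the ring methylene group. How far apart are C4 and C8 at the transition state, and how much has C6-C4 stretched there? The computed reactant has a C6-C4 length of 1.32 Å at the path's start. The transition state has C4-C8 at 2.34 Å at the transition state and C6-C4 at 1.34 Å at the saddle point. The product has C4-C8 measuring 1.52 Å at the end of the path and C6-C4 at 1.49 Å at the product end of the path. The question of energy comes next. The origin of the geometries and energies is a neural network potential named OrbMol v2. Now the energies: numbers mean gas-phase free energy (low modes treated after Grimme, 1 atm and 298 K), measured from the minimum at the start of the path. In the calculation, this step has a barrier that comes to 3.9 kcal/mol. And where does the product lie? The calculation assigns the step a reaction energy that comes to -33.8 kcal/mol between the path's two minima. The barrier belongs to one starting conformer. The potential imitates ωB97M-V with def2-TZVPD.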